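The question: in the step `[H]/N=C(/C)[N:7](C)[CH2:2][CH2:9][CH:3]=C>>[CH2:9]=[CH2:2].[H]/N=C(/C)[N:7](C)[CH:3]=C`, which bonds change, and how is its barrier to be read? The bonds change in a ring of four reacting atoms at the saddle point: N7, C2, C9 and C3. The steps of one class all share one pattern of changing bonds between the same elements; in this step a carbon-nitrogen bond forms, a carbon-carbon bond breaks, a carbon-nitrogen bond breaks and a carbon-carbon single bond becomes a double bond; the members are steps that start from one molecule, taken from two public data sets and computed anew. Of a structure only the changing bonds, and which of them have an atom in common, decide on membership; 10 non-hydrogen atoms is the largest member's size. The reactant `[H]/N=C(/C)[N:7](C)[CH2:2][CH2:9][CH:3]=C` is an open-chain amidine. N7 carries a methyl group, the amidine carbon and a chain that runs through C2 and C9 to C3. The amidine carbon bears a second methyl group and a double bond to a nitrogen with one hydrogen. C2 and C9 are methylene groups, each with two hydrogens and no other substituent. C3 bears one hydrogen, a single bond to C9 and a double bond to a terminal methylene group. The four reacting atoms carry no formal charge. In the step, the new bond N7-C3 forms, C9-C3 breaks and C2-N7 breaks, while C2-C9 rises to a double bond. One molecule gives two. C2 and C9 make up ethene, `C=C`. The other product, `[H]/N=C(/C)[N:7](C)[CH:3]=C`, has a vinyl group on N7, attached through C3, in place of the chain. Both barriers count from the minimum at the reactant end of the path, at B3LYP-D3(BJ)/def2-SVP in the gas phase, with geometries and harmonic frequencies of that level; in this class one molecule passes through the saddle point. The zero-point energy is the vibrational energy left at absolute zero; the saddle point's share less the starting point's is added to the electronic barrier. -2.7 kcal/mol: that is the correction of this step, whose barrier is 89.2 kcal/mol in electronic energy and 86.5 kcal/mol with zero-point energy. The class is counted over 387 steps: their median correction is -2.6 kcal/mol, and four in five of them fall between -3.4 kcal/mol and -1.6 kcal/mol; the step told here lies inside that range. With 2.6 kcal/mol taken off, the electronic barrier met the barrier with zero-point energy within 1.0 kcal/mol in at least four of five counted steps; the same serves for a further step of the class. 89.2 kcal/mol less 2.6 kcal/mol leaves 86.6 kcal/mol; computed: 86.5 kcal/mol; the gap, 0.1 kcal/mol, lies inside the margin.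

How often such an estimate holds was counted on some computed cases of the class; for further cases it may hold less often.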